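As someone who makes molecules, I look first at what hangs on the reacting atoms. The diene `C/[CH:2]=[CH:3]/[CH:8]=[CH:5]/Cl` has a methyl group on C2 at one end and a chlorine on C5 at the other, with C3 and C8 in the middle. The aldehyde `C1COC([CH:6]=[O:9])O1` has a five-membered acetal ring on its carbonyl carbon C6, and O9 is the carbonyl oxygen. Each end of the carbonyl can meet either end of the diene, and a six-membered ring closes in both cases.

That gives a fork. One way is drawn as `C/[CH:2]=[CH:3]/[CH:8]=[CH:5]/Cl.C1COC([CH:6]=[O:9])O1>>C[C@@H:2]1[CH:3]=[CH:8][C@H:5](Cl)[C@H:6](C2OCCO2)[O:9]1`: C5-C6 and C2-O9 form, with the oxygen ending up on the carbon that bears the methyl group. The other way is drawn as `C/[CH:2]=[CH:3]/[CH:8]=[CH:5]/Cl.C1COC([CH:6]=[O:9])O1>>C[C@H:2]1[CH:3]=[CH:8][C@@H:5](Cl)[O:9][C@H:6]1C1OCCO1`: C2-C6 and C5-O9 form, with the oxygen ending up on the carbon that bears the chlorine. Path 3 and path 4 go the first way, path 1 and path 2 the second. Each pair then divides by name: path 3 and path 1 are endo, path 4 and path 2 are exo. On each path, the reacting atoms form a ring of six atoms at the transition state. C3-C8 rises to a double bond along the way, while C2-C3, C5-C8 and C6-O9 drop to single bonds.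

The forecaster expected that the carbon-carbon bond would lead and that positive charge would gather at the diene end bonding to oxygen. The forecaster argued that a chlorine lone pair would feed that charge and that a carbon carrying both oxygen and chlorine would gain a further bonus. The methyl group would offer less help, and chlorine would also repel an acetal-bearing carbon arriving at C5. On that reasoning, path 1 and path 2 should lie below path 3 and path 4. The forecaster reasoned that the exo form would lie slightly below the endo form in each pair because the saturated acetal group would cost more than it gained in the endo arrangement.

What follows is electronic energy at ωB97M-V/def2-TZVP on geometries from B3LYP-D3(BJ)/def2-SVP in the gas phase, with each barrier counted from the separated molecules, wherever nothing else is named. On the ordering of the four paths: the blind forecast that the barriers would rise in the order path 2, path 1, path 4 and path 3 does not hold: in rising order of the barrier in electronic energy above the separated molecules at ωB97M-V/def2-TZVP//B3LYP-D3(BJ)/def2-SVP in the gas phase: path 4, 16.8 kcal/mol, and path 3, 16.9 kcal/mol, about the same; path 1, 18.7 kcal/mol, and path 2, 19.5 kcal/mol, about the same.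

Start with the two paths that put oxygen on the methyl-bearing carbon: the barrier in electronic energy above the separated molecules at ωB97M-V/def2-TZVP//B3LYP-D3(BJ)/def2-SVP in the gas phase of path 4 and that of path 3 lie 0.1 kcal/mol apart, which counts as about the same, and path 4 and path 3 lie too close to name a winner. Across the fork, the barrier in electronic energy above the separated molecules at ωB97M-V/def2-TZVP//B3LYP-D3(BJ)/def2-SVP in the gas phase of path 4 lies 1.9 kcal/mol below that of path 1. The exo path of the other pair comes next: the barrier in electronic energy above the separated molecules at ωB97M-V/def2-TZVP//B3LYP-D3(BJ)/def2-SVP in the gas phase of path 4 lies 2.7 kcal/mol below that of path 2. Over the four paths the calculation has a range of 2.7 kcal/mol between the lowest and the highest value of the barrier in electronic energy above the separated molecules at ωB97M-V/def2-TZVP//B3LYP-D3(BJ)/def2-SVP in the gas phase in the series.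

What do the transition states look like? For these structures, bond orders are Wiberg bond orders in the IAO basis, at B3LYP-D3(BJ)/def2-SVP. Take path 3 and its two new bonds: C5-C6 stands at 49% of its change in bond order at the transition state of path 3, and C2-O9 stands at 33% of its change in bond order. For this structure the two forming bonds have made 41% of their change in bond order on average, and the transition state of path 3 is central. It also has a synchronicity of 0.80 at the transition state of path 3.

Path 4 makes the same two bonds by the exo route: C5-C6 stands at 46% of its change in bond order at the transition state of path 4, and C2-O9 stands at 35% of its change in bond order. Here the two forming bonds have made 40% of their change in bond order on average, and the transition state of path 4 is central. Its structure has a synchronicity of 0.87 at the transition state of path 4.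

Path 1 joins the carbonyl to the diene the other way round: C2-C6 stands at 50% of its change in bond order at the transition state of path 1, and C5-O9 stands at 27% of its change in bond order. Read side by side, at the transition state of path 1, C5-O9 is less advanced than C2-C6, and the transition state of path 1 is early. Its figures go on with this: the two forming bonds have made 39% of their change in bond order on average at the transition state of path 1. The structure has a synchronicity of 0.71 at the transition state of path 1.

Path 2 is the exo form of that same bond pair: C2-C6 stands at 47% of its change in bond order at the transition state of path 2, and C5-O9 stands at 35% of its change in bond order. In this case the two forming bonds have made 41% of their change in bond order on average, and the transition state of path 2 is central. The structure has a synchronicity of 0.85 at the transition state of path 2.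

Each path also has a second barrier figure, from the method behind the optimised structures. Path 3 has a barrier on path 3 of 10.5 kcal/mol in electronic energy above the separated molecules at B3LYP-D3(BJ)/def2-SVP in the gas phase, and path 4 has a barrier on path 4 of 10.2 kcal/mol in electronic energy above the separated molecules at B3LYP-D3(BJ)/def2-SVP in the gas phase. Path 1 has a barrier on path 1 of 12.9 kcal/mol in electronic energy above the separated molecules at B3LYP-D3(BJ)/def2-SVP in the gas phase, and path 2 has a barrier on path 2 of 13.0 kcal/mol in electronic energy above the separated molecules at B3LYP-D3(BJ)/def2-SVP in the gas phase.

Now the reaction energies. In rising order of the reaction energy in electronic energy between the separate, relaxed molecules of the two sides at ωB97M-V/def2-TZVP//B3LYP-D3(BJ)/def2-SVP in the gas phase: path 2, -35.2 kcal/mol; path 4, -33.2 kcal/mol, and path 3, -32.8 kcal/mol, about the same; path 1, -30.1 kcal/mol. Does the reaction energy go along with the barrier here?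

Among the four paths, in two of the four pairs that differ in both, the lower barrier in electronic energy above the separated molecules at ωB97M-V/def2-TZVP//B3LYP-D3(BJ)/def2-SVP in the gas phase goes with the lower reaction energy between the separate, relaxed molecules of the two sides, in the other two with the higher: the two do not go one way together.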